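`COC[C:9]#[N+:6][N-:2][CH:1]=[CH2:3]`

Trust the drawing for connectivity and for nothing else. Reading along the chain of the reactant, a methoxy group leads to a methylene, and that methylene stands on C9. C9 is triply bonded to N6, which carries the formal positive charge. N6 is bonded to N2, which carries the formal negative charge. N2 holds a vinyl group: C1 with one hydrogen, joined by a double bond to C3, a methylene end. The reaction as drawn is `COC[C:9]#[N+:6][N-:2][CH:1]=[CH2:3]>>COC[C:9]1=[N:6][N:2]=[CH:1][CH2:3]1`.

The new bond is C9-C3; it is the one bond drawn as forming, and nothing is drawn as breaking. The product as drawn holds a five-membered ring and no formal charges. C1-C3 drops to a single bond and N2-C1 rises to a double bond. C9-N6 is drawn triple on the left of the arrow and double on the right. N2-N6 is drawn single on both sides. C3 keeps its two hydrogens and C1 its one. The step drawn here, read from left to right, is a 1,5-electrocyclisation of an N-vinyl nitrile imine.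

A drawing carries no energies and no distances, and a sceptic asks for both. Barriers are counted from the minimum at the reactant end of the path; unless something else is named they are given in electronic energy, in the gas phase, at B3LYP-D3(BJ)/def2-SVP. By bond order is meant the Wiberg bond order in the IAO basis.

The atoms to watch are C9 and C3, the pair of the new bond. How far apart do they stand? 25% into the stretch of the path in which the bonds change, the electronic energy at B3LYP-D3(BJ)/def2-SVP in the gas phase stands at 16.6 kcal/mol above the minimum at the reactant end of the path; C9-C3 is 2.42 Å long (bond order 0.28).

The saddle point has to be located. Where does the transition state lie? The transition state lies at 30% of the stretch of the path in which the bonds change.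

A place on the path still leaves the height open. How high is that saddle point? The calculation finds a barrier in electronic energy above the minimum at the reactant end of the path at B3LYP-D3(BJ)/def2-SVP in the gas phase that comes to 16.7 kcal/mol. Beside it stands a barrier in electronic energy above the minimum at the reactant end of the path at ωB97M-V/def2-TZVP//B3LYP-D3(BJ)/def2-SVP in the gas phase that comes to 13.3 kcal/mol.

Now the word for its position has to earn its place. Is the transition state early or late? Judged by how far the bond change has come at the transition state, 25% (under 40% early, over 60% late), the transition state is early; the per cent of the stretch says where it lies on the way, which is another measure.

Back to the new bond, named by its atoms. At what point of the stretch does C9-C3 reach the midpoint of its change? C9-C3 reaches half of its change at 49% of the stretch of the path in which the bonds change.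

One more check on the same bond, past the saddle point. How long is C9-C3 there, and what is its bond order? 76% into the stretch of the path in which the bonds change, the electronic energy at B3LYP-D3(BJ)/def2-SVP in the gas phase stands at 6.2 kcal/mol below the minimum at the reactant end of the path; C9-C3 is 1.89 Å long (bond order 0.83). The point at 76% of that stretch is not the path's end: its energy stands 31.3 kcal/mol above the minimum at the product end of the path. The step comes out with a -37.5 kcal/mol reaction energy in electronic energy between the minima at the two ends of the path at B3LYP-D3(BJ)/def2-SVP in the gas phase. This step's reaction energy is better taken from ωB97M-V/def2-TZVP, which on the same geometries gives -49.3 kcal/mol.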